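Study note, groups at the reacting atoms, read straight off the drawing: `CC[C:7](C)=[N+:9]=[N-:2].O=C[CH:5]=[CH2:3]>>CC[C@:7]1(C)[N:9]=[N:2][CH2:3][C@@H:5]1C=O`.

As drawn, from left to right, this step is a 1,3-dipolar cycloaddition of a diazo compound to an alkene.

The diazo compound is `CC[C:7](C)=[N+:9]=[N-:2]`. C7 carries a methyl group and an ethyl group and has no hydrogen. It is double-bonded to N9, and N9 is double-bonded to N2. N9 holds the formal plus charge and N2 the formal minus charge. N2 is the end of the chain, with nothing else attached to it.

The alkene is `O=C[CH:5]=[CH2:3]`, which is propenal. C5 carries one hydrogen and the aldehyde group, so the carbonyl carbon is attached directly to C5. C3 is the bare methylene end, with two hydrogens and no other group. The aldehyde group is drawn the same on both sides of the arrow, and none of its atoms carries a label.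

Now the changes. The labels pair C7 with C5 and N2 with C3. Two bonds form: C7-C5 and N2-C3. No bond breaks as drawn. C7-N9 drops to a single bond, and C5-C3 drops to a single bond. N9-N2 is drawn as a double bond on both sides of the arrow.

The product is `CC[C@:7]1(C)[N:9]=[N:2][CH2:3][C@@H:5]1C=O`, a neutral molecule with a new five-membered ring made of C7, N9, N2, C3 and C5, and with the formal charges gone. C7 now bears the methyl group, the ethyl group, N9 and C5. C5 bears its hydrogen, the aldehyde group, C7 and C3. Both C7 and C5 are drawn as stereocentres with a defined configuration.

Both barriers count from the separated molecules, at B3LYP-D3(BJ)/def2-SVP in the gas phase, with geometries and harmonic frequencies of that level; in this class two molecules meet at the saddle point.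

The energy that vibrations keep at absolute zero, the zero-point energy, differs between starting point and saddle point: that difference is added.

3.1 kcal/mol in electronic energy, 5.0 kcal/mol with zero-point energy: a correction of +1.9 kcal/mol.

641 reactions of the class are counted: their median correction is +1.6 kcal/mol, and four of five run from +1.2 kcal/mol to +2.0 kcal/mol.

What to try on a further reaction of the class: add 1.6 kcal/mol, allow a margin of 0.4 kcal/mol; at least four cases in five stayed inside that.

Here: 4.7 kcal/mol by the sum, 5.0 kcal/mol by the calculation: 0.3 kcal/mol apart, inside the margin.

How often such an estimate holds was counted on some computed cases of the class; for further cases it may hold less often.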